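The ring atoms, their substituents and their connections stay the same on both sides of this step, and one drawing serves start and end: `[cH:3]1cc(Cl)c[c:6]([c:8]1-[n:5]1[c:9](-[c:7]2ccc[n:2]2C)[n:1]n[c:12]1[S:11]c1ncc([N+]([O-])=O)s1)[Cl:4]`. On the board we mark N5-C8 as the moving part, the bond from the triazole to the dichlorophenyl ring. No bond forms or breaks: this is a turn around the bond between two aromatic rings, by way of the flat form. Next we label the neighbours on the board. Around N5-C8, C6 bears a chlorine, C3 bears a hydrogen, C9 bears an aryl ring and C12 bears a sulfur substituent. Coordinates and energies were taken from OrbMol v2 (a neural network potential).

The forecaster saw only the drawing and the motion, and reasoned that substituents on both sides of the axis would hold the resting geometry close to perpendicular, perhaps a little short of it given the unequal sides and weak contacts from the chlorine to the sulfur or the pyrrole. In the flat form, the forecaster pictured the chlorine pressed against C12 and its sulfur, and H3 pressed against C9 and the pyrrole. The forecaster judged the chlorine and sulfur contact the costly one, both atoms being large, and the hydrogen against the pyrrole milder, as the pyrrole could stay twisted and present its face. The five-membered ring, splaying its substituents outward, seemed to make this crossing much easier than in a comparable six-membered biaryl. The flexible sulfur bridge looked ready to open its angles at C12 and S11 and swing the nitrothiazole arm away, while bond stretching and in-plane bending of the aryl ring took up further strain. Loss of conjugation seemed to matter little to the forecaster, the perpendicular minimum having none to lose. The forecast therefore settled on a substantial barrier, though one short of locking the axis.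

Now we put the calculation on the board. The potential aims to copy ωB97M-V in def2-TZVPD. How far from square do the rings sit, and how far do they turn? In the first minimum the angle between the two ring planes is about 75°, at the transition state 2°, in the second minimum about 70°. On the twist at the start the forecaster said 80°, which is about 5° too wide. Which edges meet as the rings cross? At the transition state C9 faces C3 and C12 faces C6. At the saddle point the dihedral angle C9-N5-C8-C6 comes to 179°. We write the contacts on either side. Where C9 passes C3, the nearest approach is C7···H3 at 2.01 Å. Where C12 passes C6, S11···Cl4 closes to 3.03 Å at the saddle. In the first minimum N5-C8 is 1.42 Å, at the transition state 1.46 Å, in the second minimum 1.42 Å. We look past the aryl ring to the rest of the molecule. A turn about C7-C9 comes with the motion.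

Now the price of the crossing goes up on the board. Counting starts at the first minimum, in gas-phase electronic energy, except where stated. We write down a barrier of 32.0 kcal/mol in electronic energy, together with a barrier of 32.7 kcal/mol in free energy at 298 K, low modes treated after Grimme. One starting conformer underlies the barrier. The guess for the barrier in electronic energy, 17.0 kcal/mol, turned out 15.0 kcal/mol too low. What does the far side hold? The end lies 3.0 kcal/mol above the start in electronic energy. The free energy of the step at 298 K comes to 3.0 kcal/mol. Beside these we note a return barrier of 29.0 kcal/mol in electronic energy. We leave the board with one gap. The passage with C9 facing C6 was not computed.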